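`Fc1c(F)c(F)c(C[C:9]#[CH:5])c(F)c1F.Cl[B:4](Cl)[Cl:2]>>Fc1c(F)c(F)c(C/[C:9](=[CH:5]/[Cl:2])[B:4](Cl)Cl)c(F)c1F`

`O=[N+]([O-])c1ccc(C[C:9]#[CH:5])cc1.Cl[B:4](Cl)[Cl:2]>>O=[N+]([O-])c1ccc(C/[C:9](=[CH:5]/[Cl:2])[B:4](Cl)Cl)cc1`

As drawn, from left to right, either reaction is a haloboration of an alkyne, boron and the halogen adding to one side over four centres.

Same in the pentafluorophenyl member and the 4-nitrophenyl member: boron trichloride, with B4 bonded to three chlorines, one of them labelled Cl2, and a terminal alkyne whose triple bond joins C5, the end carbon with its one hydrogen, to C9, the inner carbon. Each alkyne carries a methylene group on C9, and that methylene carbon carries an aryl ring. In both reactions, C9-B4 forms, C5-Cl2 forms and B4-Cl2 breaks. The C9-C5 triple bond ends up as a double bond. Boron keeps its other two chlorines.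

What differs is the ring. In the pentafluorophenyl member, fluorine sits on all five free ring carbons. In the 4-nitrophenyl member, the ring has four hydrogens and a nitro group on the carbon opposite the methylene. Either way, the changed group is on no reacting atom: the methylene carbon stands between the ring and C9, and that carbon itself gains and loses no bond.

Each product is an alkenyl dichloroborane: C9 bears the dichloroboryl group and the methylene, C5 bears Cl2 and its hydrogen. As drawn, B4 and Cl2 lie on the same side of the C9-C5 double bond.

Every barrier below is an electronic energy at B3LYP-D3(BJ)/def2-SVP; both media use one set of geometries, optimised in the gas phase; either member's barrier starts from the separated molecules; gaps of 1.0 kcal/mol or less are left uncalled.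

For the pentafluorophenyl member the barrier in the gas phase is 12.5 kcal/mol, for the 4-nitrophenyl member it is 14.2 kcal/mol: the two lie 1.7 kcal/mol apart, and the pentafluorophenyl member has the lower barrier.

The pentafluorophenyl member's barrier stands at 9.0 kcal/mol and the 4-nitrophenyl member's at 10.0 kcal/mol in a conductor-like polarizable continuum model of acetonitrile; the gap, 1.0 kcal/mol, is too close to call.

From the gas phase to the conductor-like model of acetonitrile the pentafluorophenyl member's barrier moves by -3.5 kcal/mol and the 4-nitrophenyl member's by -4.2 kcal/mol; taken as the 4-nitrophenyl member's barrier less the pentafluorophenyl member's, the gap is +1.7 kcal/mol in the gas phase and +1.0 kcal/mol in the conductor-like model of acetonitrile, a move of 0.7 kcal/mol.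

Among 35 counted pairs that 45 reactions of the class form, the same change of medium moves a barrier by 3.5 kcal/mol in the median and a pair's gap by 0.4 kcal/mol, sizes without sign; eight of ten gaps move by 1.8 kcal/mol or less; of the 24 pairs whose gap is called in the gas phase, the order in the conductor-like model of acetonitrile is the same in 20, the reverse in none and too close to call in 4; this pair is among those counted.

Turning to a further pair of the class, the estimate of the gap in the conductor-like model of acetonitrile is the gap in the gas phase, to within 1.8 kcal/mol in eight cases of ten; against a gap's 0.4 kcal/mol, a barrier's own median move is 3.5 kcal/mol: twice as much or more; what is counted is what the change of medium does to a pair's gap, not the error of the continuum model.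

With 0.7 kcal/mol, the move of this pair's gap lies within the allowance of 1.8 kcal/mol; the pair's order, called in the gas phase, comes too close to call in the conductor-like model of acetonitrile.

How often such an estimate holds was counted on some computed cases of the class; for further cases it may hold less often.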